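Look at what sits on and next to the reacting atoms in this reaction: `FC(F)(F)O[C:10]1=[CH:7][C:6](=[O:1])[C:4](=[O:5])[O:3]1>>FC(F)(F)O[C:10]([CH:7]=[C:6]=[O:1])=[O:3].[C-:4]#[O+:5]`. What does C10 carry? It carries a trifluoromethoxy group, bound through that group's oxygen, and it stands in a double bond to C7, which bears the one hydrogen of the ring. The step drawn here, read from left to right, is a loss of carbon monoxide from a furan-2,3-dione to an alpha-oxoketene.

Now read the reactant, `[O:1]=[C:6]1[CH:7]=[C:10](OC(F)(F)F)[O:3][C:4]1=[O:5]`, round its ring. The ring is five-membered: C10, C7, C6, C4 and O3. C6 carries O1 as a carbonyl oxygen, and C4 carries O5 in the same way. So you have two carbonyl carbons side by side, joined through C4-C6. O3 is the one ring oxygen, and it links C4 to C10.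

Which bonds have to go? Two bonds break, O3-C4 and C4-C6. These are the two ring bonds at C4, so C4 departs with O5 as its one partner. C4-O5 rises to a triple bond. The small product, `[C-:4]#[O+:5]`, carries formal charges as drawn: minus on C4, plus on O5.

And what happens to the atoms left behind? The ring is open now. O3-C10 rises to a double bond, C7-C10 drops to a single bond, and C6-C7 rises to a double bond. What is new in the chain, `[O:1]=[C:6]=[CH:7][C:10](=[O:3])OC(F)(F)F`? C6 now bears double bonds to both C7 and O1, and C10 is a carbonyl carbon with O3 as its oxygen. The trifluoromethoxy group and the hydrogen on C7 are drawn the same on both sides. One molecule gives two, and nothing comes in from outside.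

Electronic energies in the gas phase, barriers from the reactant at its lowest located minimum; both levels on geometries from B3LYP-D3(BJ)/def2-SVP. -3.6 kcal/mol: by so much this step's barrier moves from B3LYP-D3(BJ)/def2-SVP, 15.8 kcal/mol, to B3LYP-D3(BJ)/def2-TZVP, 12.2 kcal/mol. Among the 219 steps of its class computed alike the median move is -3.4 kcal/mol; between -4.3 kcal/mol and -2.9 kcal/mol lie eight of ten: this step lies inside that span. Add the class's median to a barrier at B3LYP-D3(BJ)/def2-SVP: in eight of ten or more of these steps the sum lay within 0.9 kcal/mol of the barrier at B3LYP-D3(BJ)/def2-TZVP; on a next step of the class allow for as much. For this step the sum is 12.4 kcal/mol and the barrier at B3LYP-D3(BJ)/def2-TZVP 12.2 kcal/mol: 0.2 kcal/mol apart, within the allowance.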